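`Fc1cccc([N:6]=[N+:7]=[N-:9])c1.O=C[CH:3]=[CH2:8]>>O=C[C@H:3]1[N:9]=[N:7][N:6](c2cccc(F)c2)[CH2:8]1`

`Fc1cccc([N:6]=[N+:7]=[N-:9])c1.N#CC[CH:3]=[CH2:8]>>N#CC[C@H:3]1[N:9]=[N:7][N:6](c2cccc(F)c2)[CH2:8]1`

The two reactions shown share their class: either one, taken from left to right as drawn, is a 1,3-dipolar cycloaddition of an azide to an alkene.

The formyl member and the cyanomethyl member have the same azide on the left-hand side: a benzene ring joined through N6 to the chain N6, N7, N9, with a fluorine meta to that point of attachment. Beside the azide stands, in each member, a terminal alkene whose double bond links the methylene end C8 to C3, and C3 bears one hydrogen and the varied group. The right-hand side of each member is a single molecule, a five-membered ring of N6, N7, N9, C3 and C8 with the fluorophenyl group on N6. Two bonds form, N6-C8 and N9-C3. N6-N7 drops to a single bond, and C8-C3 drops to a single bond. The formal charges drawn on N7 and N9 on the left-hand side are gone on the right-hand side. No pair of bonded atoms is parted. The one group that is changed sits on C3, an atom whose bonds change, on both sides of each reaction. In the formyl member, the carbonyl carbon of the formyl group is bonded directly to C3. In the cyanomethyl member, a methylene carbon is bonded to C3 and carries the cyano group, which stands one atom away from C3.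

Only the medium changes; the reaction energies stay electronic and at B3LYP-D3(BJ)/def2-SVP; lower means further towards the negative; at 1.0 kcal/mol or less apart, two reaction energies are too close to call; right-hand side less left-hand side, taken between the separate, relaxed molecules of the two sides: that is either member's reaction energy; reactants and products keep their gas-phase structures, and the solvent model is applied to these in a single-point calculation.

For the reaction energy in the gas phase the calculation returns -25.7 kcal/mol for the formyl member and -29.3 kcal/mol for the cyanomethyl member, so that the cyanomethyl member lies 3.6 kcal/mol lower.

The reaction energies in a conductor-like polarizable continuum model of toluene are -26.0 kcal/mol (the formyl member) and -30.2 kcal/mol (the cyanomethyl member): a difference of 4.2 kcal/mol, and the cyanomethyl member lies lower.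

Run the cyanomethyl member's reaction forwards and the formyl member's backwards, on paper: the energy of that exchange is the cyanomethyl member's reaction energy less the formyl member's.

As the medium changes, the formyl member's reaction energy shifts by -0.3 kcal/mol, the cyanomethyl member's by -0.9 kcal/mol; with its sign, the difference is -3.6 kcal/mol before and -4.2 kcal/mol after the change, 0.6 kcal/mol apart.

From 758 reactions of this class 837 pairs were formed and counted: 0.3 kcal/mol is the median size of a difference's change, 0.5 kcal/mol that of a reaction energy's shift; in eight pairs out of ten the change is 0.7 kcal/mol or less; a lower member is named in the gas phase in 574 pairs; in the conductor-like model of toluene that member stays lower in 541, gives way in none, and the call is too close in 33; this pair is one of the pairs counted for the class.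

Looking ahead to the next pair of this class, the difference in the conductor-like model of toluene can be put equal to the one in the gas phase, a rule that is off by 0.7 kcal/mol or less eight times out of ten; in 541 of the 574 ranked pairs the lower member stays the same; for a single reaction energy the median shift is 0.5 kcal/mol: above a difference's 0.3 kcal/mol, yet under twice that; agreement between the two settings is counted; the accuracy of the continuum model is a separate matter.

The rule, applied to this pair, misses by 0.6 kcal/mol, within the 0.7 kcal/mol allowed; the cyanomethyl member stays the lower member, in the gas phase and in the conductor-like model of toluene.

How often such an estimate holds was counted on some computed cases of the class; for further cases it may hold less often.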